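Question: how high is the barrier of the ring closure `CC/[CH:8]=[CH:3]/COC/[CH:2]=[CH:9]/[CH:5]=[CH2:6]>>CC[C@H:8]1[CH2:6][CH:5]=[CH:9][C@H:2]2COC[C@@H:3]21`, and by what does the figure move when it is quoted in another way?

Read the structures as drawn. C2, C9, C5 and C6 make up a diene whose end C6 is a plain methylene. C8 and C3 share a double bond, and C8 carries an ethyl group. A chain of a methylene, an oxygen and a methylene ties C3 to C2. C6-C8 forms and C2-C3 forms, C5-C9 rises to a double bond, and C6-C5, C9-C2 and C8-C3 each drop to a single bond. The product `CC[C@H]1CC=C[C@H]2COC[C@H]12` holds a six-membered carbon ring fused to a five-membered ring with the oxygen in it. The shape of the transition state is trans.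

The forecaster reasoned that neither partner bears an activating group, so the electronic push should be weak. It thought that the tether would keep the ends near each other, but that so short a chain should force a slanted approach and a bent ether chain. The forecaster therefore expected a barrier somewhat above that of the untethered parent. For the reaction energy, the forecaster argued that trading two pi bonds for two sigma bonds should release much energy, and that the trans ring fusion and the lost conjugation of the diene would take some of it back.

On conventions, what follows is electronic energy at ωB97M-V/def2-TZVP on geometries from B3LYP-D3(BJ)/def2-SVP in the gas phase wherever nothing else is named, with each barrier counted from the reactant at its lowest located minimum. The saddle point then stands at a barrier in electronic energy above the reactant at its lowest located minimum at ωB97M-V/def2-TZVP//B3LYP-D3(BJ)/def2-SVP in the gas phase that comes to 29.0 kcal/mol. The blind forecast of 25.0 kcal/mol for the barrier in electronic energy above the reactant at its lowest located minimum at ωB97M-V/def2-TZVP//B3LYP-D3(BJ)/def2-SVP in the gas phase was 4.0 kcal/mol too low. On the product side, the blind forecast of -38.0 kcal/mol for the reaction energy in electronic energy between the separate, relaxed molecules of the two sides at ωB97M-V/def2-TZVP//B3LYP-D3(BJ)/def2-SVP in the gas phase was 2.4 kcal/mol too low.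

Now the kind of energy. With vibrations included, going from electronic energy to electronic energy with zero-point energy at B3LYP-D3(BJ)/def2-SVP in the gas phase moves the barrier, counted from the reactant at its lowest located minimum, by 0.9 kcal/mol, which counts as about the same. Next, going from electronic energy to enthalpy at B3LYP-D3(BJ)/def2-SVP in the gas phase moves the barrier, counted from the reactant at its lowest located minimum, by 0.5 kcal/mol, which counts as about the same. One step on, going from electronic energy to free energy (harmonic, 1 atm) at B3LYP-D3(BJ)/def2-SVP in the gas phase raises the barrier, counted from the reactant at its lowest located minimum, by 4.2 kcal/mol. The treatment of low modes after Grimme places each vibration's entropy between that of a harmonic oscillator and that of a free rotor, closer to the rotor the softer the vibration, while zero-point energy and enthalpy stay harmonic. With it the calculation yields a barrier in free energy (low modes after Grimme, 1 M) above the reactant at its lowest located minimum at ωB97M-V/def2-TZVP//B3LYP-D3(BJ)/def2-SVP in the gas phase that comes to 32.1 kcal/mol.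

Now the level of theory: with the saddle point and the minima on both sides kept as optimised at B3LYP-D3(BJ)/def2-SVP, the barrier in electronic energy above the reactant at its lowest located minimum in the gas phase comes to 24.7 kcal/mol at B3LYP-D3(BJ)/def2-SVP, 26.9 kcal/mol at B3LYP-D3(BJ)/def2-TZVP, 28.9 kcal/mol at M06-2X/def2-TZVP, 22.5 kcal/mol at PBE0-D3(BJ)/def2-SVP and 29.0 kcal/mol at ωB97M-V/def2-TZVP.

The medium comes at the end. For acetonitrile, going from the gas phase to the SMD (solvation model based on density) continuum model of acetonitrile at B3LYP-D3(BJ)/def2-SVP, in electronic energy, moves the barrier, counted from the reactant at its lowest located minimum, by 0.5 kcal/mol, which counts as about the same. For toluene, going from the gas phase to the SMD (solvation model based on density) continuum model of toluene at B3LYP-D3(BJ)/def2-SVP, in electronic energy, moves the barrier, counted from the reactant at its lowest located minimum, by 0.6 kcal/mol, which counts as about the same.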